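`F/[CH:7]=[C:8](c1ccccc1)/[CH:10]=[CH:6]\[CH:4]=[CH:5]/[CH3:2]`

Two bonds concern us today, H2-C2 and H2-C7, and you read their fate from the step as drawn: `F/[CH:7]=[C:8](c1ccccc1)/[CH:10]=[CH:6]\[CH:4]=[CH:5]/[CH3:2]>>F[CH2:7]/[C:8](c1ccccc1)=[CH:10]\[CH:6]=[CH:4]/[CH:5]=[CH2:2]`. H2-C2 breaks and H2-C7 forms. The step drawn here, read from left to right, is a [1,7]-sigmatropic hydrogen shift.

Now walk along the chain with me: C2, C5, C4, C6, C10, C8, C7. In the reactant, C2 is a methyl carbon at one end, and C7 carries the fluorine at the other. C8 carries the phenyl ring. What happens to the bonds in between? Compare the two drawings. C8-C7 drops to a single bond, C6-C10 drops to a single bond and C5-C4 drops to a single bond. C10-C8 rises to a double bond, C4-C6 rises to a double bond and C2-C5 rises to a double bond. In the product, C2 is a methylene end and C7 carries two hydrogens beside its fluorine.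

So what do you want to ask? How high is the barrier? Counted from where? Does the number move with the method, or with a surrounding solvent?

Let us fix the convention: the level is ωB97M-V/def2-TZVP//B3LYP-D3(BJ)/def2-SVP in the gas phase and the energies are given in electronic energy, unless something else is named; a barrier is counted from the reactant at its lowest located minimum. The calculation finds a barrier of 29.4 kcal/mol in electronic energy above the reactant at its lowest located minimum at ωB97M-V/def2-TZVP//B3LYP-D3(BJ)/def2-SVP in the gas phase.

Where else can you start the count? The path has a minimum at its reactant end, and that minimum is a starting point of its own. From that point the step has a barrier of 28.0 kcal/mol in electronic energy above the minimum at the reactant end of the path at ωB97M-V/def2-TZVP//B3LYP-D3(BJ)/def2-SVP in the gas phase.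

Now keep the geometries and change the level. What comes out? Side by side, the barrier in electronic energy above the reactant at its lowest located minimum in the gas phase, always with the saddle point and the minima on both sides as optimised at B3LYP-D3(BJ)/def2-SVP, comes to 22.9 kcal/mol at B3LYP-D3(BJ)/def2-SVP, 24.8 kcal/mol at B3LYP-D3(BJ)/def2-TZVP, 27.2 kcal/mol at M06-2X/6-311+G(d,p), 25.6 kcal/mol at ωB97X-D/def2-SVP and 29.4 kcal/mol at ωB97M-V/def2-TZVP.

How large is each shift? Take the functional of the geometries with its new basis set: in electronic energy in the gas phase, the change from B3LYP-D3(BJ)/def2-SVP to B3LYP-D3(BJ)/def2-TZVP//B3LYP-D3(BJ)/def2-SVP raises the barrier, counted from the reactant at its lowest located minimum, by 1.9 kcal/mol. The next functional gives this: in electronic energy in the gas phase, the change from B3LYP-D3(BJ)/def2-SVP to M06-2X/6-311+G(d,p)//B3LYP-D3(BJ)/def2-SVP raises the barrier, counted from the reactant at its lowest located minimum, by 4.3 kcal/mol. And the last shift to look at: in electronic energy in the gas phase, the change from B3LYP-D3(BJ)/def2-SVP to ωB97X-D/def2-SVP//B3LYP-D3(BJ)/def2-SVP raises the barrier, counted from the reactant at its lowest located minimum, by 2.7 kcal/mol.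

What does a continuum around the molecule do? Take the polar solvent: going from the gas phase to a conductor-like polarizable continuum model of acetonitrile at B3LYP-D3(BJ)/def2-SVP, in electronic energy, moves the barrier, counted from the reactant at its lowest located minimum, by 0.1 kcal/mol, which counts as about the same. Its second model comes next: going from the gas phase to the SMD (solvation model based on density) continuum model of acetonitrile at B3LYP-D3(BJ)/def2-SVP, in electronic energy, moves the barrier, counted from the reactant at its lowest located minimum, by 0.4 kcal/mol, which counts as about the same. Now the other solvent: going from the gas phase to a conductor-like polarizable continuum model of toluene at B3LYP-D3(BJ)/def2-SVP, in electronic energy, moves the barrier, counted from the reactant at its lowest located minimum, by 0.0 kcal/mol, which counts as about the same. Its second model closes the series: going from the gas phase to the SMD (solvation model based on density) continuum model of toluene at B3LYP-D3(BJ)/def2-SVP, in electronic energy, moves the barrier, counted from the reactant at its lowest located minimum, by 0.4 kcal/mol, which counts as about the same.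

Where does the step lead? The geometry's own level has a reaction energy in electronic energy between the minima at the two ends of the path at B3LYP-D3(BJ)/def2-SVP in the gas phase that comes to 4.7 kcal/mol. The path ends with a reaction energy in electronic energy between the minima at the two ends of the path at ωB97M-V/def2-TZVP//B3LYP-D3(BJ)/def2-SVP in the gas phase that comes to 4.0 kcal/mol.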